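`C[C@@H:5]1[CH:3]=[CH:8][S:9]1`

Look at C5 in `C[C@@H:5]1[CH:3]=[CH:8][S:9]1>>C/[CH:5]=[CH:3]/[CH:8]=[S:9]`: it carries a methyl group and one hydrogen, and it is bonded to C3 and S9 in the ring. Its neighbour C3 carries one hydrogen, C8 carries one hydrogen as well, and those two carbons share the double bond of the ring. S9 has no substituent at all: its two bonds go to C5 and C8. So the reactant is a four-membered ring of three carbons and one sulfur, with the methyl group as its sole substituent.

What has to happen to get from that ring to the open chain on the right? Go through the two sides bond by bond, as you would with any drawing. On the right, C5 and S9 share no bond, so S9-C5 breaks, and that is the one bond lost outright. S9 still needs its two bonds, and on the right both of them go to C8: S9-C8 rises to a double bond. C5 has lost a partner too, and it makes this up with its ring neighbour: C3-C5 rises to a double bond. C3 now has that double bond to C5, so C8-C3 drops to a single bond. Count the bonds at each of these atoms and you will find that each ends with the valence it began with. Neither drawing bears a formal charge.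

And the methyl group? It stays on C5 on both sides. C5 is drawn as a stereocentre in the ring, and in the chain it is a carbon of a double bond. The product is drawn trans across that double bond, with the methyl group on one side and the carbon-sulfur end on the other.

How high is the pass between ring and chain? Energies are electronic, at B3LYP-D3(BJ)/def2-SVP; the barrier is counted from the minimum at the reactant end of the path; each number in a solvent rests on single points at the gas-phase geometries and is set against the gas phase; 0.5 kcal/mol or less counts as about the same. In the calculation, this ring opening has a barrier of 20.8 kcal/mol in the gas phase. In acetonitrile the conductor-like model lowers the barrier by 1.6 kcal/mol and SMD lowers it by 1.7 kcal/mol. In toluene the conductor-like model lowers the barrier by 0.8 kcal/mol and SMD lowers it by 1.0 kcal/mol. Acetonitrile leaves the barrier 0.8 kcal/mol below where toluene leaves it, both in the conductor-like model. By charge is meant the IAO charge. The labelled atoms are C5, C3, C8 and S9 as drawn: S9-C5 breaks, S9-C8 and C3-C5 rise to double bonds, and C8-C3 drops to a single bond. Signs aside, the labelled atoms bear 0.11 e less charge at the transition state than at the reactant end of the path. In every 100 steps computed alike whose labelled atoms bear over 0.10 e less charge, signs aside, at the transition state, acetonitrile in the conductor-like model lowers the barrier in 31, raises it in 34 and leaves it about the same in 35: this step belongs to the 31 with the lower barrier; in SMD acetonitrile lowers this step's barrier.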